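How high is the barrier for this ring to give up carbon monoxide, and how far does that number differ from one level of theory to another?

Look at `C[C:3]1=[C:6](c2ccc(Br)cc2)[CH2:5][C:1](=[O:4])[CH2:9]1>>C[C:3]([C:6](c1ccc(Br)cc1)=[CH2:5])=[CH2:9].[C-:1]#[O+:4]`: the bonds that have to break are C5-C1 and C9-C1, and as drawn no new bond joins two atoms that were apart. C1 is the carbonyl carbon, bonded to O4 and to both C5 and C9, in a ring of five atoms that also holds C3 and C6. C3 carries a methyl group and C6 a bromophenyl group. On the product side C5-C6 rises to a double bond, C3-C9 rises to a double bond and C6-C3 drops to a single bond, while C1-O4 rises to a triple bond and C1 and O4 depart as carbon monoxide. The step drawn here, read from left to right, is a cheletropic loss of carbon monoxide from a cyclic ketone to a diene.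

The saddle point and the minima on both sides were optimised at B3LYP-D3(BJ)/def2-SVP; every other level is a single point on those geometries. How high is the barrier at that level? What does each of the other levels give for this saddle point? And how large is the shift at each one against the geometry's own level?

Energies are given in electronic energy at B3LYP-D3(BJ)/def2-SVP in the gas phase, unless something else is named, and a barrier is counted from the reactant at its lowest located minimum. The reactant faces a 56.1 kcal/mol barrier in electronic energy above the reactant at its lowest located minimum at B3LYP-D3(BJ)/def2-SVP in the gas phase.

Now the single points, one after another. The first, with the dispersion term removed, returns a 57.8 kcal/mol barrier in electronic energy above the reactant at its lowest located minimum at B3LYP/def2-SVP//B3LYP-D3(BJ)/def2-SVP in the gas phase. The second swaps in the other basis set and comes to a 56.0 kcal/mol barrier in electronic energy above the reactant at its lowest located minimum at B3LYP/6-31G(d)//B3LYP-D3(BJ)/def2-SVP in the gas phase. The third restores the dispersion term on that basis set, with a 54.2 kcal/mol barrier in electronic energy above the reactant at its lowest located minimum at B3LYP-D3(BJ)/6-31G(d)//B3LYP-D3(BJ)/def2-SVP in the gas phase. The fourth level, on that same basis set, gives a 57.2 kcal/mol barrier in electronic energy above the reactant at its lowest located minimum at M06-2X/6-31G(d)//B3LYP-D3(BJ)/def2-SVP in the gas phase. The fifth level, on the basis set of the optimisation, gives a 64.3 kcal/mol barrier in electronic energy above the reactant at its lowest located minimum at ωB97X-D/def2-SVP//B3LYP-D3(BJ)/def2-SVP in the gas phase.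

Now the two ends of the step, with carbon monoxide and the diene set apart from each other. Between the two sides stands a reaction energy of 32.6 kcal/mol in electronic energy between the separate, relaxed molecules of the two sides at B3LYP-D3(BJ)/def2-SVP in the gas phase. The first single point returns a reaction energy of 29.8 kcal/mol in electronic energy between the separate, relaxed molecules of the two sides at B3LYP/def2-SVP//B3LYP-D3(BJ)/def2-SVP in the gas phase, and the second a reaction energy of 29.3 kcal/mol in electronic energy between the separate, relaxed molecules of the two sides at B3LYP/6-31G(d)//B3LYP-D3(BJ)/def2-SVP in the gas phase. The third brings a reaction energy of 32.2 kcal/mol in electronic energy between the separate, relaxed molecules of the two sides at B3LYP-D3(BJ)/6-31G(d)//B3LYP-D3(BJ)/def2-SVP in the gas phase, and the fourth a reaction energy of 30.5 kcal/mol in electronic energy between the separate, relaxed molecules of the two sides at M06-2X/6-31G(d)//B3LYP-D3(BJ)/def2-SVP in the gas phase. The fifth gives a reaction energy of 36.8 kcal/mol in electronic energy between the separate, relaxed molecules of the two sides at ωB97X-D/def2-SVP//B3LYP-D3(BJ)/def2-SVP in the gas phase.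

That leaves the shifts in the barrier, taken in the same order. Begin with the dispersion term alone: at B3LYP-D3(BJ)/def2-SVP, in electronic energy, the D3(BJ) dispersion term lowers the barrier, counted from the reactant at its lowest located minimum, by 1.7 kcal/mol. For the second single point, in electronic energy in the gas phase, the change from B3LYP-D3(BJ)/def2-SVP to B3LYP/6-31G(d)//B3LYP-D3(BJ)/def2-SVP moves the barrier, counted from the reactant at its lowest located minimum, by 0.1 kcal/mol, which counts as about the same. For the third, in electronic energy in the gas phase, the change from B3LYP-D3(BJ)/def2-SVP to B3LYP-D3(BJ)/6-31G(d)//B3LYP-D3(BJ)/def2-SVP lowers the barrier, counted from the reactant at its lowest located minimum, by 1.8 kcal/mol. For the fourth, in electronic energy in the gas phase, the change from B3LYP-D3(BJ)/def2-SVP to M06-2X/6-31G(d)//B3LYP-D3(BJ)/def2-SVP raises the barrier, counted from the reactant at its lowest located minimum, by 1.1 kcal/mol. And for the fifth, in electronic energy in the gas phase, the change from B3LYP-D3(BJ)/def2-SVP to ωB97X-D/def2-SVP//B3LYP-D3(BJ)/def2-SVP raises the barrier, counted from the reactant at its lowest located minimum, by 8.2 kcal/mol.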